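In the reactant `C[SiH:6](C)[CH2:8][C:3](c1ccccc1)=[O:7]`, silicon Si6 carries two methyl groups and one hydrogen, and its fourth bond runs to the methylene carbon C8. C8 holds two hydrogens and links Si6 to the carbonyl carbon C3. C3 bears the phenyl ring and is double-bonded to O7, the terminal oxygen of the chain. O7 has no bond to silicon in this structure. The molecule is an alpha-silyl ketone: silicon stands on the carbon next to the carbonyl group. The product as drawn is `C[SiH:6](C)[O:7][C:3](c1ccccc1)=[CH2:8]`. As drawn, from left to right, this step is a 1,3-shift of a silyl group from carbon to oxygen.

The four reacting atoms form one connected chain in the reactant, with Si6 and O7 at its ends and C8 and C3 between them. Four bonds along this chain and across its ends differ between the two drawings. Si6-O7 forms and Si6-C8 breaks, so silicon exchanges a carbon neighbour for an oxygen neighbour and has four bonds on both sides. C8-C3 rises to a double bond, and C3-O7 drops to a single bond. C3 has the same three neighbours on both sides: C8, O7 and a carbon of the phenyl ring. What is new in the product is a silyl enol ether: O7 now bridges Si6 and C3, and C8 has become a terminal methylene group, double-bonded to C3. Both structures are neutral, and the two methyl groups and the hydrogen on Si6 stay on silicon in both.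

Counted from the reactant at its lowest located minimum: electronic energies, gas phase, geometries from B3LYP-D3(BJ)/def2-SVP throughout. 31.9 kcal/mol at B3LYP-D3(BJ)/def2-SVP, 28.1 kcal/mol at ωB97M-V/def2-TZVP: this step's barrier moves by -3.8 kcal/mol between the two. In its class, 83 steps computed alike, the same change comes to -3.5 kcal/mol in the median and to between -4.1 kcal/mol and -2.8 kcal/mol in eight of ten: this step lies inside that span. A next step of this class computed alike: its barrier at B3LYP-D3(BJ)/def2-SVP plus the class's median, give or take 0.7 kcal/mol, is what to expect at ωB97M-V/def2-TZVP: it held in eight of ten or more of these steps. This step's own sum, 28.4 kcal/mol, misses its barrier at ωB97M-V/def2-TZVP by 0.3 kcal/mol: within the allowance; with nothing added the two barriers lie 3.8 kcal/mol apart; this step is itself among the 83 steps counted.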